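Take the step as drawn: `COC(=O)[C:6]1=[CH:2][C@@:8](C)([C:3](=O)OC)[CH:7]=[CH:5]1>>COC(=O)[C:6]1=[CH:5][C@H:7]([C:3](=O)OC)[C:8](C)=[CH:2]1`.

The forecaster thought at once that the ester carbon C3 would have to bridge C7 and C8 in a single migration with no second reagent. The forecaster reasoned that a simple alkyl group would do this poorly and that the ester group should do it better through its carbonyl pi system. It argued that the ring should help too, with the electrons of the C7-C5 double bond feeding the new bond to C3 and a new double bond forming from C8 toward C2. The forecaster reasoned that reactant and product should lie close in energy with the same substituents on both. Without a strong bias in energy the transition state should be central, with C3 equally far from C7 and C8. The forecaster judged bridging of this kind costly even with the help of the carbonyl group, and it reasoned from that cost to a figure for the barrier.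

Before any number, what does the drawing itself settle? The ring has five carbons: C6, C2, C8, C7 and C5. C8 carries a methyl group and the ester group that holds C3, and C6 carries a second ester group. C3-C8 breaks and C3-C7 forms. Around the ring, C8-C2 and C5-C6 each rise to a double bond, while C7-C5 and C6-C2 each drop to a single bond. The step drawn here, read from left to right, is a [1,5]-sigmatropic shift of an acyl group around a cyclopentadiene ring.

What has to be known next is the geometry, and the natural starting point is the bond that must break. The reactant has C3-C8 at 1.53 Å at the reactant end of the path. How far apart do C3 and C8 stand while the group is in transit? The calculation has C3-C8 at 1.91 Å at the transition state; the forecast of 2.10 Å for C3-C8 was 0.19 Å too long. What of the forming bond? The optimised structure has C3-C7 at 1.90 Å; the forecast of 2.10 Å for C3-C7 was 0.20 Å too long. C3-C7 at the transition state, 1.90 Å, and C3-C8, 1.91 Å, are about the same. The new bond ends up with C3-C7 at 1.52 Å at the product end of the path.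

Lengths alone leave open how much bonding is present. Bond orders can answer that, and here the charges are IAO charges and the bond orders are of Wiberg's kind, in the IAO basis, at B3LYP-D3(BJ)/def2-SVP. The migrating carbon shows a bond order of 0.42 for C3-C7 at the transition state and a bond order of 0.42 for C3-C8. The two ring bonds on their way to double bonds show a bond order of 1.33 for C8-C2 and a bond order of 1.37 for C5-C6. The two on their way to single bonds show a bond order of 1.38 for C7-C5 and a bond order of 1.40 for C6-C2. How far has each bond to C3 travelled? C3-C7 has covered 44% of the way to its product bond order, and C3-C8 has covered 55% of the way to its product bond order. The two forming and breaking bonds have made 49% of their change in bond order on average, with a synchronicity of 0.89 at the transition state. Along the path the bonds change in one stage. On the position of this saddle point along the path: the blind forecast that the transition state would be central holds: this is a central transition state.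

That leaves the energy, and its terms need fixing: energies are given in electronic energy with zero-point energy at ωB97M-V/def2-TZVP//B3LYP-D3(BJ)/def2-SVP in the gas phase, unless something else is named, and a barrier is counted from the minimum at the reactant end of the path. How do the two ends of the path compare? The step has a reaction energy in electronic energy with zero-point energy between the minima at the two ends of the path at ωB97M-V/def2-TZVP//B3LYP-D3(BJ)/def2-SVP in the gas phase that comes to -3.0 kcal/mol. Does the surrounding medium matter for the climb? Going from the gas phase to the SMD (solvation model based on density) continuum model of acetonitrile at B3LYP-D3(BJ)/def2-SVP, in electronic energy, moves the barrier, counted from the reactant at its lowest located minimum, by 0.8 kcal/mol, which counts as about the same. For the other medium, going from the gas phase to the SMD (solvation model based on density) continuum model of toluene at B3LYP-D3(BJ)/def2-SVP, in electronic energy, moves the barrier, counted from the reactant at its lowest located minimum, by 0.4 kcal/mol, which counts as about the same. How high is the climb, and how much does it depend on the functional? Keeping the structures of the saddle point and of the minima on both sides as B3LYP-D3(BJ)/def2-SVP gave them, the barrier in electronic energy with zero-point energy above the minimum at the reactant end of the path in the gas phase is 26.4 kcal/mol at B3LYP-D3(BJ)/def2-SVP, 27.5 kcal/mol at M06-2X/def2-TZVP, 29.1 kcal/mol at ωB97X-D/6-311+G(d,p), 28.7 kcal/mol at ωB97X-D/def2-TZVP and 29.1 kcal/mol at ωB97M-V/def2-TZVP. The blind forecast of 38.0 kcal/mol for the barrier in electronic energy with zero-point energy above the minimum at the reactant end of the path at ωB97M-V/def2-TZVP//B3LYP-D3(BJ)/def2-SVP in the gas phase was 8.9 kcal/mol too high.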